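Bonds to make and break in `CO[c:5]1[cH:3][cH:8]c(=O)o[cH:4]1.C[C:6]#[C:2]C(F)(F)F>>CO[C:5]1=[CH:3][C@H:8]2C(=O)O[C@@H:4]1[C:6](C)=[C:2]2C(F)(F)F`: C8-C2 and C4-C6 form, both new, and the list of bonds that break outright is empty. The step drawn here, read from left to right, is a Diels-Alder reaction of a 2-pyrone with an alkyne. Notes on the left side. The pyrone is a six-membered ring of five carbons and one oxygen, with a carbonyl group on a carbon next to that oxygen and a methoxy group on a ring carbon. Walking the ring from the carbonyl carbon: C8, C3, C5, C4, then the ring oxygen. C8, C3 and C4 each carry one hydrogen, and C5 carries the methoxy group. Drawn with localised bonds, this ring has double bonds at C8-C3 and C5-C4, joined by the single bond C3-C5. The partner is a butyne with a trifluoromethyl group at one end: C2 bears that group, C6 bears a methyl group, and C2-C6 is the triple bond. Now the right side, a single bicyclic lactone. Its two bridgehead carbons are linked by three two-atom bridges. The bridgeheads are C8, bonded to the carbonyl carbon, and C4, bonded to the ring oxygen, and both are drawn with a defined configuration. One bridge is the carbonyl carbon with the ring oxygen, one is C3 with C5, one is C2 with C6. C8-C3 drops to a single bond, and C5-C4 drops to a single bond. C3-C5 rises to a double bond. C2-C6 is a double bond on this side. One set of geometries, optimised at B3LYP-D3(BJ)/def2-SVP, serves both levels; a reaction energy is the difference between the separate, relaxed molecules of the two sides; the energies are electronic, in the gas phase. This step's reaction energy reads -42.5 kcal/mol at M06-2X/def2-TZVP and -47.8 kcal/mol at ωB97M-V/def2-TZVP: a shift of -5.3 kcal/mol. Over 389 counted steps of this class, the same change of level shifts the reaction energy by -4.9 kcal/mol in the median, by -5.9 kcal/mol to -4.3 kcal/mol in eight of ten; this step is among those counted and lies inside that span. For a further step of this class, the reaction energy at ωB97M-V/def2-TZVP is estimated as the one at M06-2X/def2-TZVP less 4.9 kcal/mol, with a margin of 1.0 kcal/mol (how far that span reaches from its median); that margin is on the change of level alone. Worked on this step, -42.5 kcal/mol less 4.9 kcal/mol makes -47.4 kcal/mol, where ωB97M-V/def2-TZVP gives -47.8 kcal/mol, 0.4 kcal/mol away, inside the margin.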